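What happens to this five-membered ring, which bonds go, and how high is the climb?

Let us take it slowly and start from the drawing, `CCOc1ccccc1-[c:4]1[n:3][n:7][n:1](C)[n:5]1`. The ring has five atoms, one carbon and four nitrogens. C4 carries a phenyl ring with an ethoxy group on the position next to the point of attachment. N1 carries the methyl group. N5 sits between C4 and N1, while N3 and N7 are bonded to each other and complete the ring, N3 on C4 and N7 on N1.

Now write out the whole step: `CCOc1ccccc1-[c:4]1[n:3][n:7][n:1](C)[n:5]1>>CCOc1ccccc1[C:4]#[N+:5][N-:1]C.[N:3]#[N:7]`. The step drawn here, read from left to right, is a loss of dinitrogen from a 2,5-disubstituted tetrazole to a nitrile imine. Two bonds break, C4-N3 and N1-N7. N3 and N7 leave as `N#N`, a triple-bonded pair. C4, N5 and N1 stay joined in `CCOc1ccccc1[C:4]#[N+:5][N-:1]C`, where C4 and N5 are drawn with a triple bond, N5 with a positive formal charge and N1 with a negative one.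

Here is what one would expect from those structures with no numbers at hand. The forecaster pictured both ring bonds stretching and rupturing through one saddle point, with nothing migrating. It reasoned that the barrier would be high, since the aromatic ring should lose its stabilization. It reasoned that neither the aryl group on C4 nor the methyl group on N1 would pull the barrier down drastically. The forecaster mistook C4-N3 for the weaker bond, though the nitrogen-nitrogen bond N1-N7 is the weaker one, and reasoned that C4-N3 would lengthen ahead of N1-N7, since the aryl group on C4 should make its loss cheaper. The forecaster expected the step to be close to thermoneutral or mildly uphill, so the transition state should sit in the middle of the path.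

Now let us see what the calculation finds. What follows is electronic energy at B3LYP-D3(BJ)/def2-SVP in the gas phase wherever nothing else is named, with each barrier counted from the minimum at the reactant end of the path. The bond orders are of Wiberg's kind, in the IAO basis. Look at C4-N3 and N1-N7: at 26% of the stretch of the path in which the bonds change the electronic energy at B3LYP-D3(BJ)/def2-SVP in the gas phase is 30.3 kcal/mol above the minimum at the reactant end of the path, with C4-N3 at 1.45 Å (bond order 1.06), N1-N7 at 1.83 Å (0.73).

Where does the transition state lie? The transition state comes at 51% of the stretch of the path in which the bonds change. The blind forecast that the transition state would be central does not hold: judged by how far the bond changes have come, the transition state is late.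

Turning to the climb itself, the calculation finds a barrier in electronic energy above the minimum at the reactant end of the path at B3LYP-D3(BJ)/def2-SVP in the gas phase that comes to 41.5 kcal/mol, and alongside it stands a barrier in electronic energy above the minimum at the reactant end of the path at ωB97M-V/def2-TZVP//B3LYP-D3(BJ)/def2-SVP in the gas phase that comes to 48.9 kcal/mol. On the height: the blind forecast of 44.0 kcal/mol for the barrier in electronic energy above the minimum at the reactant end of the path at B3LYP-D3(BJ)/def2-SVP in the gas phase was 2.5 kcal/mol too high.

And do C4-N3 and N1-N7 change together or one after the other? The blind forecast that C4-N3 would change before N1-N7 along the path is one that the numbers lean against: they put N1-N7 ahead, though not by enough on every measure for a firm call. As for the shape of the path, the forecast that the path would run in one stage holds: the path runs in one stage.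

Look again at C4-N3 and N1-N7: at 98% of the stretch of the path in which the bonds change the electronic energy at B3LYP-D3(BJ)/def2-SVP in the gas phase is 28.1 kcal/mol above the minimum at the reactant end of the path, with C4-N3 at 2.43 Å (bond order 0.08), N1-N7 at 2.56 Å (0.08). The point at 98% of that stretch is not the path's end: its energy stands 7.4 kcal/mol above the minimum at the product end of the path. The calculation gives a reaction energy of 20.7 kcal/mol in electronic energy between the minima at the two ends of the path at B3LYP-D3(BJ)/def2-SVP in the gas phase. At this level, the step is further uphill than the forecaster expected.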